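Student: How high is the barrier when `NC(=O)O` and `C=CO` join to give `C=COC(N)(O)O`, and what does the saddle point look like?

Let us take it in the manner of somebody who has only the drawings. A forecaster was shown the structures, the list of bonds that change, the method and the medium. It saw no number of the calculation.

The drawings themselves say this much. The labelled reaction is `N[C:7](O)=[O:1].C=[CH:8][OH:2]>>C=[CH:8][O:1][C:7](N)(O)[OH:2]`. C7 is the carbonyl carbon of the first reactant and bears an amino group, a hydroxyl group and the doubly bonded O1. C8 is the carbon of the second reactant that bears the hydroxyl oxygen O2. Between reactants and product, C7-O2 forms, O1-C8 forms and C8-O2 breaks, while C7-O1 drops to a single bond. The four reacting atoms make a ring of four at the transition state, and the product side is one molecule.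

Now the forecast. The forecaster reasoned that a four-membered ring, in which two carbon-oxygen bonds are made and one is given up, should be orbitally unfavourable and costly. It reasoned that the amino and hydroxyl groups on C7 would make that carbon a poor target for O2. It thought that the vinyl group would stabilise C8-O2 by conjugation, so that breaking this bond should cost extra. The forecaster expected a very high barrier for these reasons. It argued that the product gives up the carbonyl pi bond and the enol conjugation for two ordinary single bonds (a mistake as to the conjugation, which the product, an enol ether, keeps through O1), so the step should be clearly uphill. The forecaster concluded that the transition state would therefore be late, with the ring expected to be largely closed. For the two new bonds, the forecaster judged C7 to be the more electrophilic carbon, so C7-O2 should be the shorter one. It expected O1-C8 to be somewhat longer.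

Then the calculation, geometry before energy. At the saddle point the calculation gives lengths of 1.72 Å for C7-O2 and 1.72 Å for O1-C8 and 1.72 Å for C8-O2 at the transition state. A word on definitions: the charges are IAO charges and the bond orders are of Wiberg's kind, in the IAO basis, at B3LYP-D3(BJ)/def2-SVP on the data set's geometries. On how far the ring has changed: C7-O2 stands at 53% of its change in bond order at the transition state, and O1-C8 stands at 53% of its change in bond order. For the bond that is given up, C8-O2 stands at 49% of its change in bond order. The calculation also gives a bond order of 1.16 for C7-O1.

For the energies a convention is needed: what follows is electronic energy at B3LYP-D3/TZVP in the gas phase wherever nothing else is named, with each barrier counted from the separate reactants, each as the data set optimised it on its own. The saddle point and the energies, at B3LYP-D3/TZVP, come from the RGD1 data set, which assigned the saddle point to this reaction with a trained classifier and reports no path followed from it at a DFT level; ours, on the data set's geometries, are the bond orders and charges, at B3LYP-D3(BJ)/def2-SVP. For the climb the calculation gives a barrier of 66.1 kcal/mol in electronic energy at B3LYP-D3/TZVP in the gas phase (above the separate reactants, each as the data set optimised it on its own). Between the two sides it gives a reaction energy of 5.5 kcal/mol in electronic energy at B3LYP-D3/TZVP in the gas phase (between the molecules of the two sides, each as the data set optimised it on its own). For the way back it gives a reverse barrier of 60.6 kcal/mol in electronic energy at B3LYP-D3/TZVP in the gas phase (above the product as the data set optimised it on its own).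

Now the verdicts, item by item. On the barrier: the blind forecast of 60.0 kcal/mol for the barrier in electronic energy at B3LYP-D3/TZVP in the gas phase (above the separate reactants, each as the data set optimised it on its own) was 6.1 kcal/mol too low. On the position of the saddle point: the blind forecast that the transition state would be late does not hold: the saddle point is central. On the bond to the carbonyl carbon: the blind forecast of 1.85 Å for C7-O2 at the transition state was 0.13 Å too long, which counts as a hit. On the bond to the enol carbon: the forecast of 2.00 Å for O1-C8 was 0.28 Å too long. A second calculation, at the more reliable ωB97M-V/def2-TZVP//B3LYP-D3(BJ)/def2-SVP and with each molecule at its lowest located minimum, gives this step a forward barrier of 73.3 kcal/mol.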